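`CC(=O)[N-:7]/[N+:1](C)=[N:8]/C(F)F.C[C:6]#[CH:9]>>CC(=O)[N:7]1[N:1](C)[N:8](C(F)F)[CH:9]=[C:6]1C` and `CC(=O)[N-:7]/[N+:1](C)=[N:8]/C(F)F.Cl[C:6]#[CH:9]>>CC(=O)[N:7]1[N:1](C)[N:8](C(F)F)[CH:9]=[C:6]1Cl`.

Taken from left to right as drawn, the one reaction is a 1,3-dipolar cycloaddition of an azimine to an alkyne and so is the other.

Common to the methyl member and the chloro member: the left-hand side has the same open azimine, a chain N7-N1-N8 with an acetyl group on N7, a methyl group on N1 and a difluoromethyl group on N8, plus a separate terminal alkyne, C6 triple-bonded to C9, with a hydrogen on C9. Formal charges on the azimine: minus on N7, plus on N1. The right-hand side of each is one neutral molecule, a five-membered ring closed through N7, N1, N8, C9 and C6. Two bonds are new there, N8-C9 and N7-C6. Nothing drawn is gone outright, but N8-N1, double on the left, is single on the right, and C9-C6, triple on the left, is double on the right. The formal charges are gone too. Now the one change. In the methyl member C6 carries a methyl group, in the chloro member a chlorine atom. So the varied group sits directly on an atom whose bonds change: on the alkyne carbon on the left-hand side, and on the ring carbon between C9 and N7 on the right-hand side.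

Reactants and products keep the structures optimised at B3LYP-D3(BJ)/def2-SVP, where their harmonic frequencies are computed as well; both reaction energies are defined alike: the difference between the separate, relaxed molecules of the two sides, with the left-hand side subtracted; only the kind of energy changes; level and medium stay B3LYP-D3(BJ)/def2-SVP and the gas phase; two reaction energies within 1.0 kcal/mol of each other are too close to call; otherwise the more negative one is named as the lower; free energy is meant at 298.15 K, with each molecule as an ideal gas at 1 atm; two molecules end as one in both reactions: translation and rotation are given up for vibration, a loss of entropy that the free energy counts and the electronic energy does not.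

In electronic energy the reaction energy of the methyl member is -67.0 kcal/mol and that of the chloro member -71.4 kcal/mol; the chloro member's reaction energy is the lower of the two, by 4.4 kcal/mol.

Taken in free energy, the reaction energy is -49.4 kcal/mol in the methyl member's case and -55.3 kcal/mol in the chloro member's: a difference of 5.9 kcal/mol, and the chloro member lies lower.

Subtracting the methyl member's reaction energy from the chloro member's gives the energy of a formal exchange: the chloro member's reaction forwards, the methyl member's backwards.

On going from electronic energy to free energy the reaction energy of the methyl member shifts by +17.6 kcal/mol, the one of the chloro member by +16.1 kcal/mol; the difference between the two changes by 1.5 kcal/mol, from -4.4 kcal/mol to -5.9 kcal/mol.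

In this class, where 570 pairs of 377 reactions are counted, signs aside, the median is 17.1 kcal/mol for a reaction energy's shift and 0.7 kcal/mol for a difference's change, and 1.3 kcal/mol bounds the change in eight pairs out of ten; 447 pairs can be ranked in electronic energy, and in free energy the ranking is unchanged in 418, reversed in 1 and lost, as too close, in 28; this pair is part of that count.

On a further pair from this class, take the difference as it stands in electronic energy and use that value in free energy: eight pairs out of ten stay within 1.3 kcal/mol; the ranking is kept in 418 of 447 ranked pairs; one reaction energy alone shifts by 17.1 kcal/mol in the median, at least double the 0.7 kcal/mol of a difference; the 1.3 kcal/mol reflects how the differences scatter, not how accurate the harmonic treatment is.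

In this pair the difference changes by 1.5 kcal/mol, outside the rule's 1.3 kcal/mol; the ranking is the same both times: the chloro member lies lower in electronic energy and in free energy.

How often such an estimate holds was counted on some computed cases of the class; for further cases it may hold less often.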